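`CC(=O)c1ccc(-[n:8]2[n:4][c:1](C)[o:7][c:2]2=O)cc1`

Bonds C1-O7 and N8-C2 have to be broken in `CC(=O)c1ccc(-[n:8]2[n:4][c:1](C)[o:7][c:2]2=O)cc1>>CC(=O)c1ccc([N-:8][N+:4]#[C:1]C)cc1.O=[C:2]=[O:7]`, and none is drawn as newly made, but what becomes of the atoms they held?

As drawn, from left to right, this step is a loss of carbon dioxide from a 1,3,4-oxadiazol-2(3H)-one to a nitrile imine.

Let us take the atoms in turn, beginning with the reactant, `CC(=O)c1ccc(-[n:8]2[n:4][c:1](C)[o:7][c:2]2=O)cc1`. It is a five-membered ring of N8, N4, C1, O7 and C2. C1 bears a methyl group, with a double bond to N4 and a single bond to O7. C2 stands between O7 and N8 and carries a carbonyl oxygen outside the ring. N8 bears a benzene ring, and that benzene ring has an acetyl group at the position para to N8.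

Breaking C1-O7 and N8-C2 opens the ring at two places and divides it into two pieces of unequal size. The small one holds C2, O7 and the carbonyl oxygen, and it is `O=[C:2]=[O:7]`. In it, C2-O7 rises to a double bond, and C2 has two double bonds to oxygen and no other partner. The large one, `CC(=O)c1ccc([N-:8][N+:4]#[C:1]C)cc1`, is an open chain that runs from the methyl carbon through C1 and N4 to N8 and on to the benzene ring. C1-N4, a double bond in the ring as drawn, is a triple bond in this chain. The chain carries formal charges, plus on N4 and minus on N8, and N8 has two bonds. The reactant and the carbon dioxide carry no formal charge.

As its zero a barrier has the reactant at its lowest located minimum; every structure stays as optimised in the gas phase; a solvent model changes the energy alone; the barriers told here are electronic energies, all at B3LYP-D3(BJ)/def2-SVP.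

From the gas phase to a conductor-like polarizable continuum model of acetonitrile this step's barrier goes from 53.3 kcal/mol to 49.2 kcal/mol; that makes a shift of -4.1 kcal/mol.

Across the 111 steps counted in this class, the shifts centre on a median of -4.0 kcal/mol, with eight of ten inside -5.4 kcal/mol to -2.7 kcal/mol; this step is one of the counted; it lies within that span.

With a further step of the class in view, the class's rule gives that step's barrier in the conductor-like model of acetonitrile as the one in the gas phase less 4.0 kcal/mol, the margin being 1.4 kcal/mol, the span's greatest distance from the median; the margin tells how well the one medium's barrier can stand in for the other's, nothing on the continuum model's accuracy.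

On the present step 53.3 kcal/mol less 4.0 kcal/mol comes out at 49.3 kcal/mol; computed in the conductor-like model of acetonitrile, the barrier is 49.2 kcal/mol; the gap, 0.1 kcal/mol, lies inside the margin; with nothing taken off the gap would be 4.1 kcal/mol.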